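In `Cl[C:6]#[N+:4][O-:5].O=C(c1ccco1)[CH:8]=[CH2:2]>>O=C(c1ccco1)[C@@H:8]1[C:6](Cl)=[N:4][O:5][CH2:2]1`, the bonds that have to be made are C6-C8 and O5-C2, and the bonds that have to be reduced in order are C6-N4 and C8-C2. The step drawn here, read from left to right, is a 1,3-dipolar cycloaddition of a nitrile oxide to an alkene.

The nitrile oxide `[O-:5][N+:4]#[C:6]Cl` is a chain of four heavy atoms. C6 bears the chlorine and is triply bonded to N4, N4 carries a formal positive charge, and O5, at the end of the chain, carries a formal negative charge. The alkene `[CH2:2]=[CH:8]C(=O)c1ccco1` is a ketone. Its carbonyl carbon bears a furan ring on one side, attached through the ring carbon next to the ring oxygen, and a vinyl group on the other. In that vinyl group C8 is the carbon bonded to the carbonyl carbon and carries one hydrogen, while C2 is the terminal carbon and carries two.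

The two ends of the nitrile oxide meet the two ends of the alkene: C6 bonds to C8, the carbon that bears the ketone group, and O5 bonds to C2, the methylene end. C6-N4 drops to a double bond and C8-C2 drops to a single bond. The product `O=C(c1ccco1)[C@H:8]1[CH2:2][O:5][N:4]=[C:6]1Cl` has a new ring of five atoms, and the formal charges on N4 and O5 are gone. In that ring C6 bears the chlorine, C8 bears the ketone group and one hydrogen and is a stereocentre as drawn, and C2 keeps its two hydrogens. In the transition state the ketone's carbonyl group is s-cis to the reacting C8-C2 double bond, and at this saddle point the reacting atoms form a ring of five atoms.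

On geometries from B3LYP-D3(BJ)/def2-SVP throughout: electronic energies in the gas phase, with barriers from the complex of the two partners. Counted from the separated molecules this step's barrier at B3LYP-D3(BJ)/def2-SVP is 1.8 kcal/mol: the two first bind to a complex 6.3 kcal/mol below them, and it is from that complex that the climb to the saddle point starts; so the barriers here count from it. Keep basis-set superposition in mind: with a double-zeta basis, partners that sit close use each other's basis functions, so the complex and the saddle point both come out a few kcal/mol too low relative to the separated molecules. This step's barrier is 8.1 kcal/mol at B3LYP-D3(BJ)/def2-SVP and 11.0 kcal/mol at ωB97M-V/def2-TZVP: it moves by +2.9 kcal/mol. Among the 1,474 steps of its class computed alike the median move is +2.7 kcal/mol; between +1.7 kcal/mol and +3.5 kcal/mol lie eight of ten: this step lies inside that span. In eight of ten or more of these steps the class's median, added to the barrier at B3LYP-D3(BJ)/def2-SVP, gave the barrier at ωB97M-V/def2-TZVP to within 1.0 kcal/mol: on a next step of the class computed alike allow for that much. For this step too the sum came within the allowance: 10.8 kcal/mol, 0.2 kcal/mol from its barrier at ωB97M-V/def2-TZVP; taken as it is, the barrier at B3LYP-D3(BJ)/def2-SVP misses that at ωB97M-V/def2-TZVP by 2.9 kcal/mol; this step is one of the 1,474 steps counted.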